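On seeing the structures, the forecaster pictured a cyclic transfer in which one molecule adds across the double bond of the other. For the naming, partner A is `[OH:8][CH:6]1C[O:9]1`, which bears H8, C6, O8 and O9, and partner B is `[CH2:5]=[C:3](C)C`, which bears C3 and C5. The drawn structures fix the bookkeeping. H8 sits on the hydroxyl oxygen O8, which is attached to C6, and C6 is joined to O9 within a ring of three atoms. In the alkene, C3 carries two methyl groups and C5 is the methylene end. On going to `C[C:3](C)([CH3:5])[O:9]C[CH:6]=[O:8]`, the bond C5-H8 forms, C3-O9 forms, O8-H8 breaks and C6-O9 breaks. The bond C6-O8 rises to a double bond, and C3-C5 drops to a single bond. The reacting atoms make up a ring of six in the transition state.

The forecaster reasoned that opening of the small ring and the making of a carbonyl group should render the step strongly exothermic. It reasoned that this release would keep the barrier well below that of an ordinary uncatalysed addition of an alcohol to an alkene. The ring bond was thought to be weak, so its opening was expected to run ahead of the hydrogen transfer. The forecaster argued that the resulting separation of charge would be tolerated by the tertiary carbon and by the oxygen next to C6. The ring bond should therefore be strongly stretched at the saddle point, while the hydroxyl bond was expected to be only somewhat lengthened. On the position of the saddle point, the forecaster judged that the exothermic course should speak against a late one, and that the uneven bond breaking would speak against an early one.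

The geometry comes before any energy. At the start of the path the calculation gives O8-H8 measuring 0.98 Å at the reactant end of the path and C6-O9 measuring 1.42 Å. The saddle point located by the calculation shows lengths of 1.36 Å for C5-H8 and 2.23 Å for C3-O9 and 1.26 Å for O8-H8 and 1.88 Å for C6-O9 at the transition state. It carries a single imaginary frequency of 1460i cm-1. As to the motion along that mode, of the stretching of the four forming and breaking bonds in the imaginary mode, C5-H8 makes up 50%, and of the stretching of the four forming and breaking bonds in the imaginary mode, O8-H8 makes up 49%.

How far each bond has changed is a question for the bond orders, and a convention is needed: the bond orders are of Wiberg's kind, in the IAO basis and the charges are IAO charges, at B3LYP-D3(BJ)/def2-SVP. For the two breaking bonds, the bond order of O8-H8 at the transition state, 0.40, and that of C6-O9, 0.44, are about the same. In terms of progress, C6-O9 and O8-H8 are about equally far along at the transition state. For the two forming bonds, the bond order of C5-H8 at the transition state, 0.43, is larger than that of C3-O9, 0.22. Over the whole set, the four forming and breaking bonds have made 43% of their change in bond order on average at the transition state. The calculation also finds that the path has a single stage. On the flow of charge between the molecules, partner B has given up 0.17 e of charge at the transition state.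

The energies need their convention as well: the level is ωB97M-V/def2-TZVP//B3LYP-D3(BJ)/def2-SVP in the gas phase and the energies are given in electronic energy, unless something else is named; a barrier is counted from the complex of the two partners. For the climb the calculation gives a barrier of 43.6 kcal/mol in electronic energy above the complex of the two partners at ωB97M-V/def2-TZVP//B3LYP-D3(BJ)/def2-SVP in the gas phase. For the whole step it gives a reaction energy of -26.9 kcal/mol in electronic energy between the minima at the two ends of the path at ωB97M-V/def2-TZVP//B3LYP-D3(BJ)/def2-SVP in the gas phase. A decomposition of the saddle point into the two molecules is available too. Bringing the hydroxy-substituted ring into shape costs 51.5 kcal/mol of electronic energy to distort partner A into its transition-state shape at B3LYP-D3(BJ)/def2-SVP in the gas phase. For the two costs side by side, the electronic distortion energy of partner B at B3LYP-D3(BJ)/def2-SVP in the gas phase, 12.7 kcal/mol, is smaller than that of partner A, 51.5 kcal/mol. Against these stands an electronic interaction energy of -37.4 kcal/mol between the two distorted partners at the transition state at B3LYP-D3(BJ)/def2-SVP in the gas phase.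

The verdicts can now be taken item by item. On the hydroxyl bond: the blind forecast of 1.25 Å for O8-H8 at the transition state came out 0.01 Å too short, which counts as a hit. On the ring bond: the forecast of 1.95 Å for C6-O9 came out 0.07 Å too long, which counts as a hit. On the place of the saddle point along the path: the blind forecast that the transition state would be central holds: the saddle point is central. On the height of the climb: the blind forecast of 27.0 kcal/mol for the barrier in electronic energy above the complex of the two partners at ωB97M-V/def2-TZVP//B3LYP-D3(BJ)/def2-SVP in the gas phase came out 16.6 kcal/mol too low.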